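Notes to self on the vinyl shift in `C=CN([NH-])C=[NH2+]`. The forecaster saw the two drawn structures, the list of changing bonds, the level and the medium. It saw no energy, no length, no bond order.

What the drawings alone say: the whole step is `C=[CH:9][N:8]([NH-:6])[CH:7]=[NH2+]>>[H]/[N:6]=[N:8]/[CH:7](N)[CH:9]=C`. In the reactant N8 carries three things, namely the vinyl carbon C9, the anionic nitrogen N6 and the carbon C7 of the cationic end. In `[H]/[N:6]=[N:8]/[CH:7](N)[CH:9]=C` the vinyl group sits on C7. C7-C9 forms and C9-N8 breaks. The formal charges of the reactant are gone in the product, which is drawn with a double bond from N6 to N8 and a plain amino group on C7. The reacting atoms N8, C7 and C9 make a ring of three atoms at the transition state.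

Now the forecast. The forecaster reasoned that the anionic nitrogen would push its lone pair toward N8 as the vinyl group leaves. It expected C7 to take up the migrating carbon and become neutral. The forecaster thought that losing the charge separation should make the step strongly downhill. It reasoned that a vinyl group should migrate comparatively easily because its own π system could keep it bonded to both ends. Against that, the forecaster argued that a stabilised conjugated reactant and a three-membered arrangement should keep the barrier from being trivial. For the position, the forecaster reasoned that a strongly downhill step should not be late, but that the old bond would have to stretch a good deal before C7 could reach C9; its guess was a central transition state. It expected a long forming bond and a clearly stretched breaking bond.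

On to the calculation, geometry to begin with. The new bond ends as C7-C9 measuring 1.51 Å at the product end of the path. The saddle point has C7-C9 measuring 1.87 Å at the transition state. The forecast of 2.10 Å for C7-C9 came out 0.23 Å too long. The other bond starts as C9-N8 measuring 1.42 Å at the reactant end of the path. The optimised saddle point shows C9-N8 measuring 1.67 Å at the transition state. For this bond, the forecast of 1.85 Å for C9-N8 came out 0.18 Å too long.

Next question: how do the two changes share the path? Along the path the bonds change in one stage, and along the path C7-C9 and C9-N8 change together.

A convention I need from here on: by bond order is meant the Wiberg bond order in the IAO basis, by charge the IAO charge, at B3LYP-D3(BJ)/def2-SVP. At the saddle point I find a bond order of 0.42 for C7-C9 at the transition state and a bond order of 0.62 for C9-N8. The two flanking bonds show a bond order of 1.35 for N8-N6 and a bond order of 1.13 for C7-N8. Charges, always in pairs for the same atom: C7 goes from 0.02 e on C7 at the reactant end of the path to 0.13 e on C7 at the transition state. N8 goes from 0.09 e on N8 at the reactant end of the path to -0.07 e on N8 at the transition state.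

How far along is all this? C7-C9 has covered 43% of the way to its product bond order, and C9-N8 has covered 39% of the way to its product bond order. On average the two forming and breaking bonds stand at 41% of their change in bond order. On where the saddle point lies: the blind forecast that the transition state would be central holds: the saddle point is central.

Energies close the notes. The convention: what follows is electronic energy at ωB97M-V/def2-TZVP on geometries from B3LYP-D3(BJ)/def2-SVP in the gas phase wherever nothing else is named, with each barrier counted from the minimum at the reactant end of the path. Between the ends the computed result is a -15.5 kcal/mol reaction energy in electronic energy between the minima at the two ends of the path at ωB97M-V/def2-TZVP//B3LYP-D3(BJ)/def2-SVP in the gas phase. The climb to the three-membered saddle point comes out as a barrier of 34.7 kcal/mol in electronic energy above the minimum at the reactant end of the path at ωB97M-V/def2-TZVP//B3LYP-D3(BJ)/def2-SVP in the gas phase. The blind forecast of 24.0 kcal/mol for the barrier in electronic energy above the minimum at the reactant end of the path at ωB97M-V/def2-TZVP//B3LYP-D3(BJ)/def2-SVP in the gas phase came out 10.7 kcal/mol too low.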